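For the step `FC(F)(F)/[CH:6]=[CH:9]/CCC/[CH:2]=[CH:4]/[C:3](F)=[CH2:1]>>FC(F)(F)[C@@H:6]1[CH2:1][C:3](F)=[CH:4][C@H:2]2CCC[C@H:9]21`, how high is the barrier at each level of theory, and how far do the levels differ from one another?

Two bonds have to be made, C1-C6 and C2-C9, and no bond has to be broken outright. In the same step C1-C3, C4-C2 and C6-C9 each drop to a single bond, while C3-C4 rises to a double bond. The structures show where these atoms lie. C1 is the methylene end of the diene C1, C3, C4, C2, and C3 carries the fluorine. C6 carries the trifluoromethyl group, and a chain of three methylene groups ties C9 to C2. A six-membered ring therefore closes through C1, C3, C4, C2, C9 and C6, and a five-membered ring closes through C2, C9 and the three methylene groups. As drawn, from left to right, this step is an intramolecular Diels-Alder reaction.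

The saddle point is cis: the two rings meet at a reacting carbon-carbon bond, and the ring fusion is cis. This saddle point and the minima on both sides were optimised at B3LYP-D3(BJ)/def2-SVP, and every other level is a single point on those geometries. What height does the saddle point have there, and what do the single points give?

Unless something else is named, barriers are counted from the reactant at its lowest located minimum and given in electronic energy, in the gas phase, at B3LYP-D3(BJ)/def2-SVP. The optimisation level gives the step a barrier of 22.2 kcal/mol above the reactant at its lowest located minimum, in electronic energy at B3LYP-D3(BJ)/def2-SVP in the gas phase. The first single point gives a barrier of 24.0 kcal/mol above the reactant at its lowest located minimum, in electronic energy at M06-2X/6-31G(d)//B3LYP-D3(BJ)/def2-SVP in the gas phase. The second gives a barrier of 22.7 kcal/mol above the reactant at its lowest located minimum, in electronic energy at PBE0-D3(BJ)/def2-TZVP//B3LYP-D3(BJ)/def2-SVP in the gas phase. The third gives a barrier of 27.7 kcal/mol above the reactant at its lowest located minimum, in electronic energy at ωB97M-V/def2-TZVP//B3LYP-D3(BJ)/def2-SVP in the gas phase.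

Now the reaction energies, taken in the same order. Reactant and product are separated by a -36.2 kcal/mol reaction energy between the reactant and the product, each at its lowest located minimum, in electronic energy at B3LYP-D3(BJ)/def2-SVP in the gas phase. The first single point gives a -42.5 kcal/mol reaction energy between the reactant and the product, each at its lowest located minimum, in electronic energy at M06-2X/6-31G(d)//B3LYP-D3(BJ)/def2-SVP in the gas phase. The second gives a -40.7 kcal/mol reaction energy between the reactant and the product, each at its lowest located minimum, in electronic energy at PBE0-D3(BJ)/def2-TZVP//B3LYP-D3(BJ)/def2-SVP in the gas phase. The third gives a -38.9 kcal/mol reaction energy between the reactant and the product, each at its lowest located minimum, in electronic energy at ωB97M-V/def2-TZVP//B3LYP-D3(BJ)/def2-SVP in the gas phase.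

How large is the shift in the barrier at each single point, and in which direction does it go? For the first single point, set against B3LYP-D3(BJ)/def2-SVP, M06-2X/6-31G(d)//B3LYP-D3(BJ)/def2-SVP raises the barrier, counted from the reactant at its lowest located minimum, by 1.8 kcal/mol; both barriers are in electronic energy in the gas phase. For the second, set against B3LYP-D3(BJ)/def2-SVP, PBE0-D3(BJ)/def2-TZVP//B3LYP-D3(BJ)/def2-SVP moves the barrier, counted from the reactant at its lowest located minimum, by 0.5 kcal/mol: the two values count as about the same; both barriers are in electronic energy in the gas phase. For the third, set against B3LYP-D3(BJ)/def2-SVP, ωB97M-V/def2-TZVP//B3LYP-D3(BJ)/def2-SVP raises the barrier, counted from the reactant at its lowest located minimum, by 5.5 kcal/mol; both barriers are in electronic energy in the gas phase.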